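`C[Si](C)(C)O[C:1]1=[C:4](C#N)[C@@H:7]2O[C@H:5]1[CH:8]=[CH:6]2`

Two bicyclic molecules differ in one group on C1: a trimethylsiloxy group in `C[Si](C)(C)O[C:1]1=[C:4](C#N)[C@@H:7]2O[C@H:5]1[CH:8]=[CH:6]2` and a 2-methoxyphenyl group in `COc1ccccc1[C:1]1=[C:4](C#N)[C@@H:7]2O[C@H:5]1[CH:8]=[CH:6]2`. In both, C1 is double-bonded to C4, and C4 carries a cyano group. C1 is bonded to C5 and C4 to C7. These two ring carbons are linked by the oxygen bridge and by a second bridge of C8 and C6, which are double-bonded to each other. The varied group stands on an alkene carbon next to C5, an atom that loses a bond, and the cyano group stands next to C7, which loses one as well. The step as drawn for the trimethylsiloxy member is `C[Si](C)(C)O[C:1]1=[C:4](C#N)[C@@H:7]2O[C@H:5]1[CH:8]=[CH:6]2>>C[Si](C)(C)O[c:1]1[c:4](C#N)[cH:7]o[cH:5]1.[CH:6]#[CH:8]`, and the 2-methoxyphenyl member has the same bonds changing. C7-C6 breaks and C5-C8 breaks. Acetylene leaves, and what stays behind is a furan.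

The forecaster reasoned that the trimethylsiloxy group on C1 would push electron density into the forming furan, toward the cyano group on the adjacent carbon. It reasoned that this group would meet no penalty as the framework flattened. The forecaster judged the 2-methoxyphenyl group a weaker donor, and it thought that neighbouring groups would twist the aryl ring out of the furan plane. The forecaster assumed that part of the siloxy effect would already be present in the reactant and would partly cancel. The forecaster concluded that the trimethylsiloxy member would have the lower barrier.

Unless something else is named, an energy here is an electronic energy at ωB97M-V/def2-TZVP on geometries from B3LYP-D3(BJ)/def2-SVP in the gas phase, and a barrier is counted from the reactant at its lowest located minimum. As for the direction of the effect, the blind forecast that the trimethylsiloxy member would have the lower barrier does not hold: the barrier in electronic energy above the reactant at its lowest located minimum at ωB97M-V/def2-TZVP//B3LYP-D3(BJ)/def2-SVP in the gas phase for the 2-methoxyphenyl member, 43.8 kcal/mol, is lower than that for the trimethylsiloxy member, 46.4 kcal/mol. The blind forecast of 2.0 kcal/mol for the gap by which the trimethylsiloxy member would lie below the other, both barriers taken in electronic energy above the reactant at its lowest located minimum at ωB97M-V/def2-TZVP//B3LYP-D3(BJ)/def2-SVP in the gas phase, came out 4.6 kcal/mol too large. In the calculation, the barrier in electronic energy above the reactant at its lowest located minimum at ωB97M-V/def2-TZVP//B3LYP-D3(BJ)/def2-SVP in the gas phase of the trimethylsiloxy member lies 2.6 kcal/mol above that of the 2-methoxyphenyl member. For comparison, the barrier in electronic energy above the reactant at its lowest located minimum at B3LYP-D3(BJ)/def2-SVP in the gas phase for the trimethylsiloxy member, 41.7 kcal/mol, is higher than that for the 2-methoxyphenyl member, 39.8 kcal/mol.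

The transition state of each member comes next. The group on C1 stands next to C5. The next bond to ask about is C5-C8. C5-C8 at the transition state of the trimethylsiloxy member, 2.23 Å, is longer than that bond at the transition state of the 2-methoxyphenyl member, 2.16 Å. The other breaking bond, C7-C6, joins C7, the neighbour of the cyano-bearing C4, to the bridge carbon C6. Within each member, the two breaking bonds can be set beside each other. C7-C6 at the transition state of the trimethylsiloxy member, 2.15 Å, is shorter than C5-C8, 2.23 Å, while C7-C6 at the transition state of the 2-methoxyphenyl member, 2.16 Å, and C5-C8, 2.16 Å, are about the same. Bond orders are Wiberg bond orders in the IAO basis, at B3LYP-D3(BJ)/def2-SVP. C5-C8 and C7-C6 are about equally far along at the transition state of the 2-methoxyphenyl member. The two members are about the same in the C7-C6 distance, the mean share of their change in bond order that the two breaking bonds have made and the synchronicity, all at the transition state. Along the path, the transition state is late in both members. At the end of the step stand the furan and acetylene, and the reaction energy in electronic energy between the separate, relaxed molecules of the two sides at ωB97M-V/def2-TZVP//B3LYP-D3(BJ)/def2-SVP in the gas phase for the trimethylsiloxy member, 24.7 kcal/mol, is higher than that for the 2-methoxyphenyl member, 19.7 kcal/mol.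

Does the C5-C8 distance at the transition state go along with the barrier here?

In this pair the lower barrier in electronic energy above the reactant at its lowest located minimum at ωB97M-V/def2-TZVP//B3LYP-D3(BJ)/def2-SVP in the gas phase goes with the shorter C5-C8 distance at the transition state.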